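Take `C[SiH:4](C)[C@H:9]1[CH:5]=[CH:8][CH:2]=[C:6]1C(=O)C(F)(F)F>>C[SiH:4](C)[C@@H:5]1[CH:9]=[C:6](C(=O)C(F)(F)F)[CH:2]=[CH:8]1`. On the left the dimethylsilyl group sits on C9, a ring carbon that also holds one hydrogen. C9 has two ring neighbours: C6, which bears the trifluoroacetyl group, and C5, which bears one hydrogen. On the right the dimethylsilyl group sits on C5, and the trifluoroacetyl group sits on C6 as before. The ring has five carbons on both sides.

Which bonds have to change? Si4-C5 forms and Si4-C9 breaks. C9-C6 rises to a double bond, and C8-C2 rises to a double bond. C5-C8 drops to a single bond, and C2-C6 drops to a single bond. The step drawn here, read from left to right, is a [1,5]-sigmatropic shift of a silyl group around a cyclopentadiene ring.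

Where do the energies start? The saddle point and the minima on both sides were optimised at B3LYP-D3(BJ)/def2-SVP, and each other level named here is a single point on those structures. Barriers are counted from the reactant at its lowest located minimum; unless something else is named they are given in electronic energy, in the gas phase, at B3LYP-D3(BJ)/def2-SVP.

How high is the saddle point at the level of the optimisation? The calculation finds a 15.2 kcal/mol barrier in electronic energy above the reactant at its lowest located minimum at B3LYP-D3(BJ)/def2-SVP in the gas phase. The step itself comes with a reaction energy of 3.5 kcal/mol in electronic energy between the separate, relaxed molecules of the two sides at B3LYP-D3(BJ)/def2-SVP in the gas phase.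

What does B3LYP-D3(BJ)/def2-TZVP give? This single point carries a 14.3 kcal/mol barrier in electronic energy above the reactant at its lowest located minimum at B3LYP-D3(BJ)/def2-TZVP//B3LYP-D3(BJ)/def2-SVP in the gas phase. For the step itself there is a reaction energy of 3.0 kcal/mol in electronic energy between the separate, relaxed molecules of the two sides at B3LYP-D3(BJ)/def2-TZVP//B3LYP-D3(BJ)/def2-SVP in the gas phase. Going from B3LYP-D3(BJ)/def2-SVP to B3LYP-D3(BJ)/def2-TZVP//B3LYP-D3(BJ)/def2-SVP, in electronic energy in the gas phase, moves the barrier, counted from the reactant at its lowest located minimum, by 0.9 kcal/mol, which counts as about the same.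

What of PBE0-D3(BJ)/def2-SVP? Here the saddle point stands at a 12.7 kcal/mol barrier in electronic energy above the reactant at its lowest located minimum at PBE0-D3(BJ)/def2-SVP//B3LYP-D3(BJ)/def2-SVP in the gas phase. The two sides of the step have a reaction energy of 3.1 kcal/mol in electronic energy between the separate, relaxed molecules of the two sides at PBE0-D3(BJ)/def2-SVP//B3LYP-D3(BJ)/def2-SVP in the gas phase. Going from B3LYP-D3(BJ)/def2-SVP to PBE0-D3(BJ)/def2-SVP//B3LYP-D3(BJ)/def2-SVP, in electronic energy in the gas phase, lowers the barrier, counted from the reactant at its lowest located minimum, by 2.4 kcal/mol.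

And PBE0-D3(BJ)/def2-TZVP? That single point yields an 11.5 kcal/mol barrier in electronic energy above the reactant at its lowest located minimum at PBE0-D3(BJ)/def2-TZVP//B3LYP-D3(BJ)/def2-SVP in the gas phase. The step comes with a reaction energy of 2.5 kcal/mol in electronic energy between the separate, relaxed molecules of the two sides at PBE0-D3(BJ)/def2-TZVP//B3LYP-D3(BJ)/def2-SVP in the gas phase. Going from B3LYP-D3(BJ)/def2-SVP to PBE0-D3(BJ)/def2-TZVP//B3LYP-D3(BJ)/def2-SVP, in electronic energy in the gas phase, lowers the barrier, counted from the reactant at its lowest located minimum, by 3.7 kcal/mol.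

One level remains: what does ωB97X-D/6-311+G(d,p) give? The saddle point now has a 13.9 kcal/mol barrier in electronic energy above the reactant at its lowest located minimum at ωB97X-D/6-311+G(d,p)//B3LYP-D3(BJ)/def2-SVP in the gas phase. For the two sides the calculation has a reaction energy of 2.2 kcal/mol in electronic energy between the separate, relaxed molecules of the two sides at ωB97X-D/6-311+G(d,p)//B3LYP-D3(BJ)/def2-SVP in the gas phase. Going from B3LYP-D3(BJ)/def2-SVP to ωB97X-D/6-311+G(d,p)//B3LYP-D3(BJ)/def2-SVP, in electronic energy in the gas phase, lowers the barrier, counted from the reactant at its lowest located minimum, by 1.3 kcal/mol.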